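Let us start with what we can read off the board. One molecule is `C[CH:3]=[C:9]=O`: C3 carries a methyl group and one hydrogen, and a double bond joins it to C9, which carries a terminal oxygen. The other is `C1COC(C[CH:5]=[O:6])O1`: C5 is the aldehyde carbon, with one hydrogen, a double bond to O6 and a methylene group as its remaining neighbour. That methylene group leads on to a five-membered ring holding two oxygens. We call all of this the side chain. Each of the two carbons that will bond to one another therefore carries one substituent: the methyl group on C3, the side chain on C5.

Now we draw the change, `C[CH:3]=[C:9]=O.C1COC(C[CH:5]=[O:6])O1>>C[C@@H:3]1[C:9](=O)[O:6][C@H:5]1CC1OCCO1`. C3-C5 forms and C9-O6 forms. C3-C9 drops to a single bond, and C5-O6 drops to a single bond. The product holds a four-membered ring with one oxygen in it.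

Here is the fork. The same bonds form on both paths, and the two products differ only in the relative configuration at C3 and C5. Each path goes by the name of its product: the trans lactone path ends at `C[C@@H]1C(=O)O[C@H]1CC1OCCO1` and the cis lactone path at `C[C@@H]1C(=O)O[C@@H]1CC1OCCO1`.

What would one expect from the structures alone? The forecaster pictured the methyl group and the side chain coming close together in the forming ring. It reasoned that the trans arrangement would keep the two groups on opposite sides of the ring. It reasoned that the cis arrangement would make them eclipse across the new bond. The forecaster judged that such eclipsing would carry a real penalty. The forecaster thought that the flexible side chain could turn the acetal away and keep that penalty small. The forecaster expected that the trans lactone path would have the lower barrier by a small margin.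

Energies are given in electronic energy at ωB97M-V/def2-TZVP//B3LYP-D3(BJ)/def2-SVP in the gas phase, unless something else is named, and a barrier is counted from the separated molecules. On the order of the two barriers, the blind forecast that the trans lactone path would have the lower barrier holds: the barrier in electronic energy above the separated molecules at ωB97M-V/def2-TZVP//B3LYP-D3(BJ)/def2-SVP in the gas phase on the trans lactone path, 21.8 kcal/mol, is lower than that on the cis lactone path, 23.1 kcal/mol. The blind forecast of 1.5 kcal/mol for the gap by which the trans lactone path would lie below the other, both barriers taken in electronic energy above the separated molecules at ωB97M-V/def2-TZVP//B3LYP-D3(BJ)/def2-SVP in the gas phase, came out 0.2 kcal/mol too large, which counts as a hit.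

With both barriers on the board, we write down the verdict of the calculation. The trans lactone path is favoured over the cis lactone path, of the paths computed. For the gap itself, the barrier in electronic energy above the separated molecules at ωB97M-V/def2-TZVP//B3LYP-D3(BJ)/def2-SVP in the gas phase of the trans lactone path lies 1.3 kcal/mol below that of the cis lactone path. We add the barriers from the level of the geometries: the barrier in electronic energy above the separated molecules at B3LYP-D3(BJ)/def2-SVP in the gas phase on the trans lactone path, 16.8 kcal/mol, is lower than that on the cis lactone path, 19.2 kcal/mol.

What about the products? The reaction energy in electronic energy between the separate, relaxed molecules of the two sides at ωB97M-V/def2-TZVP//B3LYP-D3(BJ)/def2-SVP in the gas phase on the cis lactone path, -35.5 kcal/mol, and that on the trans lactone path, -35.5 kcal/mol, are about the same.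

Now we go to the two transition states and ask what they share. Before we read any bond or atom there, a word on terms: by bond order is meant the Wiberg bond order in the IAO basis, by charge the IAO charge, at B3LYP-D3(BJ)/def2-SVP. The transition state is early in both paths. The two paths are about the same in the share of its change in bond order that C3-C5 has made, the charge on C9 and the charge on C5, all at the transition state.

That leaves what differs, and we take it one question at a time. How far has C9-O6 come, the bond between the central carbon and the aldehyde oxygen? The share of its change in bond order that C9-O6 has made at the transition state of the cis lactone path, 38%, is smaller than that at the transition state of the trans lactone path, 45%. What do the atoms at the ends of the new bonds carry? Take C3 with its methyl group: the charge on C3 at the transition state of the cis lactone path, -0.26 e, is more positive than that at the transition state of the trans lactone path, -0.30 e. Then O6, the oxygen from the aldehyde: the charge on O6 at the transition state of the trans lactone path, -0.38 e, is more positive than that at the transition state of the cis lactone path, -0.43 e. Does the charge on O6 at the transition state go along with the barrier in this pair?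

In this pair the lower barrier in electronic energy above the separated molecules at ωB97M-V/def2-TZVP//B3LYP-D3(BJ)/def2-SVP in the gas phase goes with the less negative charge on O6 at the transition state.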